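The bonds to be made and broken carry their atom labels in `C[C:8](O)=[O:1].N[CH2:4][CH2:7][NH2:5]>>C[C:8](O)([OH:1])[CH2:4]N.[NH:5]=[CH2:7]`. What changes in this step is this: a carbon-carbon bond forms, a hydrogen-oxygen bond forms, a carbon-carbon bond breaks, a hydrogen-nitrogen bond breaks, a carbon-nitrogen single bond becomes a double bond and a carbon-oxygen double bond becomes a single bond; the class of this step holds steps that start from two molecules, taken from a public data set and computed anew, that share one pattern of such changes with it. Membership goes by the changing bonds and by which of them share an atom, not by what else the molecules bear; the largest member has 10 non-hydrogen atoms. One molecule, `C[C:8](=[O:1])O`, is acetic acid: its carboxyl carbon C8 bears a methyl group, a hydroxyl group and the doubly bonded oxygen O1. The other, `N[CH2:4][CH2:7][NH2:5]`, is ethane-1,2-diamine, a chain of two methylene carbons, C4 and C7, with an amino group at each end. C4 bears one amino group; C7 bears the other, whose nitrogen N5 carries H5 among its two hydrogens. C4-C7, the bond between the two methylene carbons, breaks, and C4-C8 forms between C4 and the carboxyl carbon. N5-H5 breaks, and H5-O1 forms at the carbonyl oxygen. C7-N5 rises to a double bond, and C8-O1 drops to a single bond. At the saddle point the reacting atoms form a ring of six atoms: C4, C7, N5, H5, O1 and C8. One product, `C[C:8](O)([OH:1])[CH2:4]N`, has C8 bearing two hydroxyl groups, the methyl group and the aminomethyl carbon C4. The other, `[CH2:7]=[NH:5]`, is methanimine, in which N5 bears one hydrogen and is doubly bonded to the methylene carbon C7. Counted from the separated molecules: electronic energies, gas phase, geometries from B3LYP-D3(BJ)/def2-SVP throughout. This step's barrier reads 87.8 kcal/mol at M06-2X/def2-TZVP and 89.4 kcal/mol at ωB97M-V/def2-TZVP, a move by +1.6 kcal/mol. Of its class 98 steps are computed alike: for them that move has a median of +1.6 kcal/mol, and eight of ten lie between +0.6 kcal/mol and +2.7 kcal/mol: this step lies inside that span. The barrier at ωB97M-V/def2-TZVP of a next step computed alike is estimated by its barrier at M06-2X/def2-TZVP with the class's median added, give or take 1.1 kcal/mol: of the steps counted, eight of ten or more bear that out. With nothing added this step's barriers at M06-2X/def2-TZVP and at ωB97M-V/def2-TZVP lie 1.6 kcal/mol apart; once the median is added the distance is 0.0 kcal/mol (the sum: 89.4 kcal/mol): within the allowance. This step is one of the 98 steps counted.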